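`COC[N+:9]([B-:3](Cl)(Cl)[CH2:5][CH:4]=[CH2:1])=[CH2:2]`

Boron B3 carries two chlorines and an allyl group, bound through its methylene carbon C5. The other end of that allyl group is the methylene carbon C1, and C4 stands between them, doubly bonded to C1. Nitrogen N9, bonded to B3, carries a methoxymethyl group and, by a double bond, the methylene carbon C2. Boron bears the formal negative charge and nitrogen the formal positive one.

What do the two sides of the step look like? The drawing is `COC[N+:9]([B-:3](Cl)(Cl)[CH2:5][CH:4]=[CH2:1])=[CH2:2]>>COC[N:9]([B:3](Cl)Cl)[CH2:2][CH2:1][CH:4]=[CH2:5]`.

Which bonds change? C1-C2 forms and C5-B3 breaks. C4-C5 rises to a double bond, C1-C4 drops to a single bond and N9-C2 drops to a single bond.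

The step drawn here, read from left to right, is a transfer of the allyl group from boron to the imine carbon within the adduct of an allylborane with an imine, over a ring of six, giving an aminoborane.

Where do the geometries come from? The saddle point and the minima on both sides were optimised at B3LYP-D3(BJ)/def2-SVP, and every other level here is a single point on those geometries. At the saddle point the reacting atoms form a ring of six atoms, in a boat form.

How high is the barrier at the level of the geometries, and what reaction energy goes with it? The level is B3LYP-D3(BJ)/def2-SVP in the gas phase, the energies are given in electronic energy and a barrier is counted from the reactant at its lowest located minimum, unless something else is named. The calculation finds a barrier that comes to 13.1 kcal/mol in electronic energy above the reactant at its lowest located minimum at B3LYP-D3(BJ)/def2-SVP in the gas phase. Beside it stands a reaction energy that comes to -23.5 kcal/mol in electronic energy between the reactant and the product, each at its lowest located minimum at B3LYP-D3(BJ)/def2-SVP in the gas phase.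

What does B3LYP/6-31G(d) make of these geometries? On the same geometries it has a barrier that comes to 14.3 kcal/mol in electronic energy above the reactant at its lowest located minimum at B3LYP/6-31G(d)//B3LYP-D3(BJ)/def2-SVP in the gas phase. With that comes a reaction energy that comes to -23.8 kcal/mol in electronic energy between the reactant and the product, each at its lowest located minimum at B3LYP/6-31G(d)//B3LYP-D3(BJ)/def2-SVP in the gas phase. As for the shift, going from B3LYP-D3(BJ)/def2-SVP to B3LYP/6-31G(d)//B3LYP-D3(BJ)/def2-SVP, in electronic energy in the gas phase, raises the barrier, counted from the reactant at its lowest located minimum, by 1.2 kcal/mol.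

The same basis set with another functional is M06-2X/6-31G(d). What does that level say? On those geometries it yields a barrier that comes to 14.7 kcal/mol in electronic energy above the reactant at its lowest located minimum at M06-2X/6-31G(d)//B3LYP-D3(BJ)/def2-SVP in the gas phase. Its companion is a reaction energy that comes to -22.5 kcal/mol in electronic energy between the reactant and the product, each at its lowest located minimum at M06-2X/6-31G(d)//B3LYP-D3(BJ)/def2-SVP in the gas phase. For this level, going from B3LYP-D3(BJ)/def2-SVP to M06-2X/6-31G(d)//B3LYP-D3(BJ)/def2-SVP, in electronic energy in the gas phase, raises the barrier, counted from the reactant at its lowest located minimum, by 1.6 kcal/mol.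

One level remains, ωB97X-D/def2-TZVP, with a functional and a basis set of its own. Which numbers belong to it? On the same geometries it carries a barrier that comes to 16.2 kcal/mol in electronic energy above the reactant at its lowest located minimum at ωB97X-D/def2-TZVP//B3LYP-D3(BJ)/def2-SVP in the gas phase. Next to that stands a reaction energy that comes to -25.0 kcal/mol in electronic energy between the reactant and the product, each at its lowest located minimum at ωB97X-D/def2-TZVP//B3LYP-D3(BJ)/def2-SVP in the gas phase. Finally, going from B3LYP-D3(BJ)/def2-SVP to ωB97X-D/def2-TZVP//B3LYP-D3(BJ)/def2-SVP, in electronic energy in the gas phase, raises the barrier, counted from the reactant at its lowest located minimum, by 3.1 kcal/mol.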